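The forecaster thought first of a cycloaddition when it saw the two structures. It pictured the five-membered ring with its ring oxygen as the four-carbon component and the aldehyde group as the two-atom component. We can follow that on the board. The reaction is `CO[c:6]1[cH:4][cH:5]o[cH:9]1.C1CC1[CH:3]=[O:2]>>CO[C:6]1=[CH:4][C@H:5]2O[C@@H:9]1[C@H:3](C1CC1)[O:2]2`, and partner A is `CO[c:6]1[cH:4][cH:5]o[cH:9]1`, which bears C4, C5, C6 and C9, and partner B is `[O:2]=[CH:3]C1CC1`, which bears O2 and C3. Two bonds form, C9-C3 and C5-O2. The ring oxygen ends up as a bridge in the bicyclic product, and the reacting atoms make a ring of six at the transition state, which is the exo one.

Now the forecaster's chain of thought. The forecaster reasoned that the methoxy group on C6 would push electron density onto C9. To the forecaster, C3 should be the electrophilic end of the aldehyde, so the bond between these two carbons was expected to be the tighter one at the saddle point. The contact between C5 and O2 was expected to stay the longer of the two. On the energy, the forecaster argued that the ring would have to give up its cyclic stabilisation, and that nothing on the aldehyde would help the carbonyl group along. It reasoned also that the bicyclic product should be only weakly favourable, so the saddle point was expected near the middle of the path. The barrier was guessed accordingly.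

Let us go to the geometry. We start at the carbon-carbon contact, where the optimised saddle point has a C9-C3 distance of 1.83 Å at the transition state. The forecast of 2.05 Å for C9-C3 came out 0.22 Å too long. For scale we write beside it a C9-C3 distance of 1.57 Å at the product end of the path. The other new contact joins carbon to oxygen, and here the optimised structure shows a C5-O2 distance of 2.07 Å at the transition state. On this second length, the forecast of 2.40 Å for C5-O2 came out 0.33 Å too long. Again for scale, we note a C5-O2 distance of 1.44 Å at the product end of the path. The vibration that carries the system over the top comes with a single imaginary frequency of 462i cm-1.

Distances are one ruler, bond orders another. A note before we use them: bond orders are Wiberg bond orders in the IAO basis and charges are IAO charges, at B3LYP-D3(BJ)/def2-SVP. With that ruler, C9-C3 has made 65% of its change in bond order at the transition state, and C5-O2 has made 37% of its change in bond order. On average the two forming bonds stand at 51% of their change in bond order. Electrons also move between the two molecules, and partner A has given up 0.32 e of charge at the transition state. At the aldehyde oxygen we find -0.39 e on O2 at the reactant end of the path and -0.52 e on O2 at the transition state.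

That brings us to where the saddle point sits on the path: the blind forecast that the transition state would be central holds: this is a central transition state.

What remains on the board is the energy. The convention comes before any value: the level is ωB97M-V/def2-TZVP//B3LYP-D3(BJ)/def2-SVP in the gas phase and the energies are given in enthalpy, unless something else is named; a barrier is counted from the separated molecules. For the two sides of the equation we obtain a reaction energy in enthalpy between the separate, relaxed molecules of the two sides at ωB97M-V/def2-TZVP//B3LYP-D3(BJ)/def2-SVP in the gas phase that comes to 1.3 kcal/mol. We can also ask what it costs to bend each molecule into shape, and the 28.1 kcal/mol of electronic energy to distort partner A, the 22.8 kcal/mol of electronic energy to distort partner B and the electronic interaction energy of -28.9 kcal/mol between them add up to the barrier of 22.0 kcal/mol in electronic energy above the separated molecules at B3LYP-D3(BJ)/def2-SVP in the gas phase. Finally the height itself, for which the calculation gives a barrier of 23.4 kcal/mol in enthalpy above the separated molecules at ωB97M-V/def2-TZVP//B3LYP-D3(BJ)/def2-SVP in the gas phase. The blind forecast of 27.0 kcal/mol for the barrier in enthalpy above the separated molecules at ωB97M-V/def2-TZVP//B3LYP-D3(BJ)/def2-SVP in the gas phase came out 3.6 kcal/mol too high.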